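In `O=[N+]([O-])[c:9]1[c:10]([O:1][CH2:6][CH:2]=[CH2:5])cc[cH:8][cH:3]1>>O=[N+]([O-])[C@:9]1([CH2:5][CH:2]=[CH2:6])[C:10](=[O:1])C=C[CH:8]=[CH:3]1` the bond to make is C9-C5 and the bond to break is O1-C6. The rest is bookkeeping, and I go through it one part at a time. The left-hand structure is an allyl aryl ether: ring carbon C10 carries the ether oxygen O1, and the neighbouring ring carbon C9 carries the nitro group. From O1 the chain runs to the methylene carbon C6, on to C2, and through a double bond to the methylene end C5. Any synthetic chemist reads this as a Claisen rearrangement: the allyl group comes off oxygen and lands on carbon, and it lands by its other end. C6 was the carbon on oxygen; C5 is the carbon that ends up on the ring.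

Take the chain. C6-C2 rises to a double bond and C2-C5 drops to a single bond, so the right-hand structure still has an allyl group, now running from C5 through C2 to C6 with the alkene at the C6 end. Take the oxygen. O1 stays on C10, and C10-O1 rises to a double bond, which gives a ketone. Take the ring. It keeps its six carbons, and three of its bonds change: C9-C10 drops to a single bond, C3-C9 drops to a single bond, and C8-C3 rises to a double bond. The right-hand structure is a cyclohexadienone, with the ketone at C10 and with C9 as a ring carbon holding the nitro group and the allyl group. C9 bears no hydrogen on either side of the arrow.

All eight of these bonds change in the same step. At the saddle point six of the labelled atoms, C9, C10, O1, C6, C2 and C5, form a ring in a chair shape, and C3-C9 and C8-C3 lie outside it. How high is the barrier to all this?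

Each number in a solvent rests on single points at the gas-phase geometries, in electronic energy at B3LYP-D3(BJ)/def2-SVP, and is set against the gas phase; the barrier is counted from the minimum at the reactant end of the path; up to 0.5 kcal/mol counts as about the same. For this saddle point the calculation finds a barrier of 31.2 kcal/mol in the gas phase. For acetonitrile, the conductor-like model lowers the barrier by 2.1 kcal/mol; SMD lowers it by 1.6 kcal/mol. For toluene, the conductor-like model lowers the barrier by 1.1 kcal/mol; SMD lowers it by 0.5 kcal/mol: the second counts as about the same as in the gas phase. Acetonitrile leaves the barrier 1.0 kcal/mol below where toluene leaves it, both in the conductor-like model. The charges are IAO charges. The labelled atoms are the ether oxygen O1, the three allyl carbons C6, C2 and C5, and the ring carbons C10, C9, C3 and C8, and at them C9-C5 forms, O1-C6 breaks, C10-O1, C6-C2 and C8-C3 rise to double bonds, and C9-C10, C2-C5 and C3-C9 drop to single bonds. At the transition state the labelled atoms bear 0.18 e more charge, signs aside, than at the reactant end of the path. Of every 100 steps computed alike whose labelled atoms bear over 0.10 e more charge, signs aside, at the transition state, acetonitrile in the conductor-like model lowers the barrier in 64, leaves it about the same in 21 and raises it in 15: this step is one of the 64 with the lower barrier; in SMD acetonitrile lowers this step's barrier.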